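Start with two members laid side by side: the trifluoromethyl member, `Brc1ccc([C:3]#[N+:7][CH2-:9])cc1.FC(F)(F)[C:8]#[N:6]>>FC(F)(F)[C:8]1=[N:6][CH2:9][N:7]=[C:3]1c1ccc(Br)cc1`, and the propyl member, `Brc1ccc([C:3]#[N+:7][CH2-:9])cc1.CCC[C:8]#[N:6]>>CCC[C:8]1=[N:6][CH2:9][N:7]=[C:3]1c1ccc(Br)cc1`. Both use the same partner, `[CH2-:9][N+:7]#[C:3]c1ccc(Br)cc1`. It has a bromophenyl ring on C3, C3 triple-bonded to N7, which carries a formal plus charge, and N7 bonded to C9, a methylene end with a formal minus charge. The other partner is a nitrile, with C8 triple-bonded to N6, and the group on C8 is the one thing that separates these reactions. The oxazol-2-yl member, `Brc1ccc([C:3]#[N+:7][CH2-:9])cc1.c1coc([C:8]#[N:6])n1>>Brc1ccc([C:3]2=[N:7][CH2:9][N:6]=[C:8]2c2ncco2)cc1`, and the 3,5-difluorophenyl member, `Brc1ccc([C:3]#[N+:7][CH2-:9])cc1.Fc1cc(F)cc([C:8]#[N:6])c1>>Fc1cc(F)cc([C:8]2=[N:6][CH2:9][N:7]=[C:3]2c2ccc(Br)cc2)c1`, carry the same atom labels and are drawn the same way.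

Two bonds form, C3-C8 and C9-N6, and as drawn none breaks. C8-N6 is drawn as a triple bond in the nitrile and as a double bond in the product, and C3-N7 likewise goes from triple to double. A product such as `FC(F)(F)C1=NCN=C1c1ccc(Br)cc1` holds a five-membered ring of three carbons and two nitrogens, with the bromophenyl ring on one ring carbon and the varied group on its neighbour.

The varied group sits directly on C8, the nitrile carbon that takes up the new bond to C3. Two of the groups are rings joined through a ring carbon: the oxazol-2-yl group, whose attached carbon stands between the ring oxygen and the ring nitrogen, and the 3,5-difluorophenyl group, with its two fluorines on the ring and none on the attached carbon. The other two are open groups joined through a carbon with four single bonds: the propyl group, a plain three-carbon chain, and the trifluoromethyl group, whose one carbon carries three fluorines.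

How high is the climb to the transition state for each of these four? And which other quantity moves from member to member along with it?

One note before any number: the setting, unless another is named: electronic energy, ωB97M-V/def2-TZVP//B3LYP-D3(BJ)/def2-SVP, the gas phase, with a barrier measured from the separated molecules. In rising order of the barrier in electronic energy above the separated molecules at ωB97M-V/def2-TZVP//B3LYP-D3(BJ)/def2-SVP in the gas phase: the trifluoromethyl member, -1.7 kcal/mol; the oxazol-2-yl member, 3.6 kcal/mol; the 3,5-difluorophenyl member, 5.7 kcal/mol; the propyl member, 8.7 kcal/mol. The calculation spans a range of 10.4 kcal/mol between the lowest and the highest value of the barrier in electronic energy above the separated molecules at ωB97M-V/def2-TZVP//B3LYP-D3(BJ)/def2-SVP in the gas phase in the series. Beside it stands a range of 11.3 kcal/mol between the lowest and the highest value of the barrier in electronic energy above the separated molecules at B3LYP-D3(BJ)/def2-SVP in the gas phase in the series.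

Now the new bonds, and a word on terms: by bond order is meant the Wiberg bond order in the IAO basis, at B3LYP-D3(BJ)/def2-SVP. Where on the path does the transition state stand? The transition state is early in all four members. Back at the pair we opened with, on average the two forming bonds stand at 18% of their change in bond order at the transition state of the trifluoromethyl member, and on average the two forming bonds stand at 25% of their change in bond order at the transition state of the propyl member.

How much of its change has the bond from the methylene end to the nitrile nitrogen made at that point? In rising order of the share of its change in bond order that C9-N6 has made at the transition state: the trifluoromethyl member, 14%; the oxazol-2-yl member, 21%, and the propyl member, 22%, and the 3,5-difluorophenyl member, 23%, about the same.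

How evenly do the two new bonds change from one member to the next? In rising order of the synchronicity at the transition state: the trifluoromethyl member, 0.78; the oxazol-2-yl member, 0.89, and the propyl member, 0.90, and the 3,5-difluorophenyl member, 0.93, about the same. Looking at one member by itself, at the transition state of the 3,5-difluorophenyl member, C3-C8 and C9-N6 are about equally far along.

The last quantity to ask about is the reaction energy. In rising order of the reaction energy in electronic energy between the separate, relaxed molecules of the two sides at ωB97M-V/def2-TZVP//B3LYP-D3(BJ)/def2-SVP in the gas phase: the trifluoromethyl member, -73.2 kcal/mol; the oxazol-2-yl member, -68.0 kcal/mol; the 3,5-difluorophenyl member, -65.6 kcal/mol; the propyl member, -62.1 kcal/mol. Does the reaction energy go along with the barrier here? Among the four members, the reaction energy between the separate, relaxed molecules of the two sides rises with the barrier in electronic energy above the separated molecules at ωB97M-V/def2-TZVP//B3LYP-D3(BJ)/def2-SVP in the gas phase.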